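In `C[Si-:6](C)[S@@H+:1]CCc1ccccc1Cl>>C[SiH:6](C)[S:1]CCc1ccccc1Cl`, two methyl groups sit on Si6, and its neighbour S1 carries the hydrogen H1 and a chain of two methylene units. As drawn, from left to right, this step is a shift of a hydrogen from sulfur to silicon in the Lewis adduct of a silylene with a single thiol molecule, the second half of the insertion into the S-H bond, computed in the gas phase. In the reactant, Si6 has three partners, the two methyl groups and S1, and bears a formal negative charge. S1 also has three partners, Si6, H1 and the chain, and bears a formal positive charge. Both charges stand on neighbouring atoms of a single molecule. The far end of the chain is attached to a benzene ring of six carbons, and a chlorine stands on the ring carbon next to the one bearing the chain. The change concerns one hydrogen: the S1-H1 bond breaks and the Si6-H1 bond forms. The product is a neutral molecule. Its Si6 has four partners, the two methyl groups, S1 and the former H1, and its S1 has two, Si6 and the chain.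

Each barrier stands above the reactant at its lowest located minimum; a solvent model enters by single points alone, on the geometries optimised in the gas phase; the barriers told here are electronic energies, all at B3LYP-D3(BJ)/def2-SVP. This step has a barrier of 9.3 kcal/mol in the gas phase and one of 10.5 kcal/mol in a conductor-like polarizable continuum model of toluene, and the shift is +1.2 kcal/mol. Among the steps counted for the class, 141 in all, the barrier shifts by a median of +2.0 kcal/mol, in eight of ten steps by +1.5 kcal/mol to +2.4 kcal/mol; this step belongs to those counted and lies below that span. If a further step of this class is in question, add 2.0 kcal/mol to its barrier in the gas phase to estimate the one in the conductor-like model of toluene, the margin being 0.5 kcal/mol, the span's greatest distance from the median; the margin is as wide as the shift scatters in the class and says nothing of a model's accuracy. Carried out on this step, the rule gives 9.3 kcal/mol plus 2.0 kcal/mol, that is 11.3 kcal/mol, beside 10.5 kcal/mol computed in the conductor-like model of toluene; the gap, 0.8 kcal/mol, lies outside the margin; had nothing been added, 1.2 kcal/mol would lie between the two.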